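`N#CC[C:3]#[N+:7][S-:4].COC[C:2](c1ncco1)=[O:5]`

Read from the structures as drawn, a cyanomethyl group sits on C3, and a methoxymethyl group and an oxazole ring sit on C2, in `N#CC[C:3]#[N+:7][S-:4].COC[C:2](c1ncco1)=[O:5]>>COC[C@:2]1(c2ncco2)[S:4][N:7]=[C:3](CC#N)[O:5]1`. The left side holds two molecules. One is the nitrile sulfide `N#CC[C:3]#[N+:7][S-:4]`, with a formal positive charge on N7 and a formal negative charge on the terminal S4. Of its two carbon-nitrogen triple bonds, C3-N7 is the one inside the nitrile sulfide unit. The other molecule is the ketone `COC[C:2](c1ncco1)=[O:5]`, whose carbonyl group is C2 double-bonded to O5; the oxazole ring is attached to C2 through the ring carbon that lies between its nitrogen and its oxygen. The right side holds one molecule, `COC[C@:2]1(c2ncco2)[S:4][N:7]=[C:3](CC#N)[O:5]1`. As drawn, from left to right, this step is a 1,3-dipolar cycloaddition of a nitrile sulfide to a carbonyl group.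

Two bonds form: C3-O5 joins the nitrile sulfide carbon to the carbonyl oxygen, and S4-C2 joins the sulfur to the carbonyl carbon. No bond is drawn as breaking. C3-N7 is a triple bond on the left and a double bond on the right, and O5-C2 drops to a single bond. The product contains a five-membered ring made of one oxygen, one sulfur, one nitrogen and two carbons. O5 and S4, both terminal atoms on the left, are ring members on the right. The formal charges of the left side are absent from the product. With the new bond to S4, C2 bears four different substituents and is drawn as a stereocentre of one defined configuration.

The class is one in which two molecules become one; everything here is at B3LYP-D3(BJ)/def2-SVP in the gas phase, the geometries and harmonic frequencies too; a reaction energy here is the product side's energy less the reactant side's, taken between the separate, relaxed molecules of the two sides; each species counts as an ideal gas at 1 atm, 298.15 K. For this step the calculation gives a reaction energy of -37.9 kcal/mol in electronic energy and of -20.7 kcal/mol in free energy: its correction is +17.2 kcal/mol. By itself the entropy term is +15.0 kcal/mol: of two molecules' translation and rotation only one molecule's is left in the product; beside the entropy term stands +2.2 kcal/mol of zero-point energy and thermal enthalpy. Across all classes, over 22,021 computed steps in which two molecules become one (none larger than 28 non-hydrogen atoms), the median correction is +18.1 kcal/mol, four in five from +16.1 kcal/mol to +19.7 kcal/mol; for a step whose class is not counted, that gives: electronic reaction energy plus 18.1 kcal/mol, margin 2.0 kcal/mol. The margin is too narrow for some kinds of joining, though, whose correction is only about 15 kcal/mol. +17.1 kcal/mol is the median correction of 63 counted steps of this one class; four in five of them lie from +15.7 kcal/mol to +18.1 kcal/mol; the step told here stands inside that range. The finer rule puts the reaction energy in free energy of a further step of the class at its electronic reaction energy plus 17.1 kcal/mol, margin 1.4 kcal/mol (how far that range reaches from its median); such a margin covers the correction alone and says nothing of how accurate either reaction energy is. On this step the coarser rule gives -19.8 kcal/mol against -20.7 kcal/mol computed: 0.9 kcal/mol apart, inside the coarser rule's margin of 2.0 kcal/mol. Worked with the class's median, -37.9 kcal/mol plus 17.1 kcal/mol comes to -20.8 kcal/mol, 0.1 kcal/mol from the computed -20.7 kcal/mol, inside the class's margin of 1.4 kcal/mol; on this step the class's rule is the closer of the two. With the geometries unchanged, a better level, ωB97M-V/def2-TZVP, gives this step an electronic reaction energy of -45.9 kcal/mol.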